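The bonds to be broken in `CC(=O)N(C)C[C@@:6]1([N:4](C)C)[N:3]=[N:1]1>>CC(=O)N(C)C[C:6][N:4](C)C.[N:3]#[N:1]` are C6-N3 and C6-N1, and no bond is drawn as forming between atoms that were apart. The step drawn here, read from left to right, is a loss of dinitrogen from a diazirine to a carbene. The reactant `CC(=O)N(C)C[C:6]1([N:4](C)C)[N:3]=[N:1]1` is a single molecule that holds a three-membered ring of one carbon and two nitrogen atoms. C6 is the ring carbon, and N3 and N1 are the ring nitrogens, joined to each other by a double bond and carrying no other group. Outside the ring, C6 bears a dimethylamino group through N4. It also bears a methylene group, which leads to an amide nitrogen with a methyl group and an acetyl group on it. C6 has no hydrogen. The product side holds two molecules, and neither contains a ring. One is the carbene `CC(=O)N(C)C[C:6][N:4](C)C`, in which C6 is drawn with two single bonds and nothing else. The other is dinitrogen `[N:3]#[N:1]`, made of N3 and N1 alone, with a triple bond between them. As drawn, both carbon-nitrogen bonds of the ring are gone in the same step, and no atom on either side carries a formal charge. The two reaction energies told here are taken between the separate, relaxed molecules of the two sides, as the product side's energy less the reactant side's; a single level serves throughout, B3LYP-D3(BJ)/def2-SVP in the gas phase, for geometries and harmonic frequencies too; in this class one molecule becomes two. This step's reaction energy is -14.0 kcal/mol in electronic energy and -16.7 kcal/mol with zero-point energy: a correction of -2.7 kcal/mol. The correction is a change in zero-point energy, the energy that every vibration keeps even at absolute zero: where one molecule splits, some of its vibrations turn into translation and rotation of the two parts, which takes from the product side's zero-point energy. Over all 8,144 computed steps in which one molecule becomes two, whatever their class, none larger than 24 non-hydrogen atoms, around a median of -3.8 kcal/mol, four in five of the corrections lie from -5.0 kcal/mol to -2.4 kcal/mol; so a step of no known class is estimated by its electronic reaction energy less 3.8 kcal/mol, with 1.4 kcal/mol as the margin. Counting this class alone, 107 steps give a median correction of -4.1 kcal/mol, four in five between -4.4 kcal/mol and -3.2 kcal/mol; this step's own correction lies over that range. For a further step of the class: take 4.1 kcal/mol off its electronic reaction energy to obtain the one with zero-point energy; margin 0.9 kcal/mol, that range's farthest reach from its median; such a margin covers the correction alone and says nothing of how accurate either reaction energy is. The coarser rule, worked on this step, gives -17.8 kcal/mol where the calculation has -16.7 kcal/mol: 1.1 kcal/mol apart, inside the coarser rule's margin of 1.4 kcal/mol. The class's rule yields -14.0 kcal/mol less 4.1 kcal/mol, that is -18.1 kcal/mol, and leaves 1.4 kcal/mol to the computed -16.7 kcal/mol: outside the class's margin of 0.9 kcal/mol; the nearer estimate is the coarser one. B3LYP-D3(BJ)/def2-SVP puts this step's electronic reaction energy too high: on the same geometries ωB97M-V/def2-TZVP gives -20.2 kcal/mol.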